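In `C=[C:2]1C[CH:4]=[C:7](C)[N:6]1C` the nitrogen N6 carries a methyl group and sits in a five-membered ring between two carbon atoms. One of them, C2, bears a methylene group outside the ring; the other, C7, bears a methyl group and is drawn with a double bond to C4. A ring methylene group links C2 and C4. The product `C=[C:2]1C[CH:4]1/[C:7](C)=[N:6]/C` keeps the methylene group on C2 but holds it on a three-membered ring, and N6 now stands outside any ring.

Reading the two structures against each other gives the changes. C2-C4 forms and closes the small ring. N6-C2 breaks and opens the old one. C7-C4 drops to a single bond, and N6-C7 rises to a double bond. The reacting atoms C2, C4, C7 and N6 form a ring of four atoms at the saddle point. That saddle point and the minima on both sides of it were optimised at B3LYP-D3(BJ)/def2-SVP in the gas phase; the other two levels considered are single points on those structures.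

Two questions are open for this case. How high is the barrier of a step that exchanges one ring bond for another in this way? And by how much does the number differ when the energy is evaluated at another level? For the convention, what follows is electronic energy at B3LYP-D3(BJ)/def2-SVP in the gas phase wherever nothing else is named, with each barrier counted from the minimum at the reactant end of the path.

The differences come before the absolute values. For the M06-2X single points, set against B3LYP-D3(BJ)/def2-SVP, M06-2X/def2-TZVP//B3LYP-D3(BJ)/def2-SVP raises the barrier, counted from the minimum at the reactant end of the path, by 1.7 kcal/mol, both in electronic energy in the gas phase. For the other set of single points, set against B3LYP-D3(BJ)/def2-SVP, ωB97M-V/def2-TZVP//B3LYP-D3(BJ)/def2-SVP moves the barrier, counted from the minimum at the reactant end of the path, by 0.9 kcal/mol, which counts as about the same, both in electronic energy in the gas phase.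

The barriers themselves come in the same order of levels: keeping the structures of the saddle point and of the minima on both sides as B3LYP-D3(BJ)/def2-SVP gave them, the barrier in electronic energy above the minimum at the reactant end of the path in the gas phase is 86.4 kcal/mol at B3LYP-D3(BJ)/def2-SVP, 88.0 kcal/mol at M06-2X/def2-TZVP and 87.3 kcal/mol at ωB97M-V/def2-TZVP.

The reaction energies remain, again level by level. The geometry's own level yields a 36.0 kcal/mol reaction energy in electronic energy between the minima at the two ends of the path at B3LYP-D3(BJ)/def2-SVP in the gas phase. Next stands a 32.5 kcal/mol reaction energy in electronic energy between the minima at the two ends of the path at M06-2X/def2-TZVP//B3LYP-D3(BJ)/def2-SVP in the gas phase. The series closes with a 33.8 kcal/mol reaction energy in electronic energy between the minima at the two ends of the path at ωB97M-V/def2-TZVP//B3LYP-D3(BJ)/def2-SVP in the gas phase.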